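`C/[C:2](N)=[CH:6]\[CH:4]=[CH:7]\O`

C2-C7 is the bond to make, and the bonds to rework are C2-C6, C6-C4 and C7-C4: `C/[C:2](N)=[CH:6]\[CH:4]=[CH:7]\O>>C[C@:2]1(N)[C@H:7](O)[CH:4]=[CH:6]1`. A class here gathers steps in which the same bonds change; in this step a carbon-carbon bond forms, a carbon-carbon single bond becomes a double bond and two carbon-carbon double bonds become single bonds; its fellow members are steps that start from one molecule, from a public data set, recomputed here. For the class it counts which bonds change and which of them share an atom, nothing else in the molecule; no member has more than 10 non-hydrogen atoms. The reactant is an open-chain diene with four carbons in the reacting chain, read here as C2, C6, C4, C7. C2-C6 and C7-C4 are its two double bonds, linked through the single bond C6-C4. C2 carries a methyl group and an amino group, making that end an enamine. C7 carries one hydrogen and a hydroxyl group, making that end an enol. C6 and C4 carry one hydrogen each. As drawn, the methyl group on C2 is cis to C4 across C2-C6, and the hydroxyl group on C7 is trans to C6 across C7-C4. At the saddle point the reacting atoms form a ring of four atoms. In the product, the new bond C2-C7 closes a cyclobutene: C2-C6 drops to a single bond, C7-C4 drops to a single bond, and C6-C4 rises to a double bond. C2 is now a ring carbon bearing the methyl and amino groups, C7 a ring carbon bearing the hydroxyl group and one hydrogen, and both are drawn as stereocentres. Counted from the minimum at the reactant end of the path: electronic energies, gas phase, geometries from B3LYP-D3(BJ)/def2-SVP throughout. At M06-2X/def2-TZVP this step's barrier is 36.6 kcal/mol, at ωB97M-V/def2-TZVP 35.0 kcal/mol: a move by -1.6 kcal/mol. In its class, 388 steps computed alike, the same change comes to -1.5 kcal/mol in the median and to between -1.9 kcal/mol and -1.1 kcal/mol in eight of ten: this step lies inside that span. For a next step computed alike expect the barrier at ωB97M-V/def2-TZVP within 0.4 kcal/mol of its barrier at M06-2X/def2-TZVP plus the class's median: in the class itself that held for eight of ten or more of the steps. 1.6 kcal/mol is this step's miss with nothing added, 0.1 kcal/mol its miss with the median added (36.6 kcal/mol gives 35.1 kcal/mol, against 35.0 kcal/mol at ωB97M-V/def2-TZVP); the second is within the allowance. This step is one of the 388 steps counted.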